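Start with what you can read off the drawing: `C=C[C:7]#[N+:6][O-:9].COC[C:2]#[CH:8]>>C=C[c:7]1[n:6][o:9][cH:8][c:2]1COC`. What sits on the reacting atoms? On the left, C7 carries a vinyl group, and O9 at the far end of that unit bears the negative charge. In the other molecule, C2 carries a methoxymethyl group, and C8 at the other end of the triple bond carries a hydrogen. Which bonds must form? C7-C2 forms and O9-C8 forms, so a new ring closes. The ring in `C=Cc1nocc1COC` holds five atoms.

The step drawn here, read from left to right, is a 1,3-dipolar cycloaddition of a nitrile oxide to an alkyne.

How high should the climb be? The forecaster reasoned that the vinyl group on C7 would make this unit somewhat less reactive than one with a simple alkyl group. The forecaster judged that the methylene with its ether oxygen would activate the triple bond weakly. With those two effects in mind, a barrier of ordinary height would be expected. And the energy released? The forecaster reasoned that two pi bonds would be consumed and two sigma bonds would form. It expected the aromatic ring of the product to add further stabilization, so the step should be strongly exothermic.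

Now for the climb itself. Unless something else is named, barriers are counted from the separated molecules and given in electronic energy, in the gas phase, at ωB97M-V/def2-TZVP//B3LYP-D3(BJ)/def2-SVP. For this saddle point, the calculation gives a barrier of 14.2 kcal/mol in electronic energy above the separated molecules at ωB97M-V/def2-TZVP//B3LYP-D3(BJ)/def2-SVP in the gas phase.

The blind forecast of 13.0 kcal/mol for the barrier in electronic energy above the separated molecules at ωB97M-V/def2-TZVP//B3LYP-D3(BJ)/def2-SVP in the gas phase proved 1.2 kcal/mol too low, which counts as a hit.

What happens if you keep the structures and change the method? On the geometries optimised at B3LYP-D3(BJ)/def2-SVP, the saddle point's and those of the minima on both sides, the barrier in electronic energy above the separated molecules in the gas phase comes to 9.0 kcal/mol at B3LYP-D3(BJ)/def2-SVP, 9.3 kcal/mol at PBE0-D3(BJ)/def2-SVP, 12.7 kcal/mol at PBE0-D3(BJ)/def2-TZVP, 16.7 kcal/mol at ωB97X-D/def2-TZVP and 14.2 kcal/mol at ωB97M-V/def2-TZVP. Now compare each method with the one that produced the geometries. In electronic energy in the gas phase, the change from B3LYP-D3(BJ)/def2-SVP to PBE0-D3(BJ)/def2-SVP//B3LYP-D3(BJ)/def2-SVP moves the barrier, counted from the separated molecules, by 0.3 kcal/mol: the two values count as about the same. Next, in electronic energy in the gas phase, the change from B3LYP-D3(BJ)/def2-SVP to PBE0-D3(BJ)/def2-TZVP//B3LYP-D3(BJ)/def2-SVP raises the barrier, counted from the separated molecules, by 3.7 kcal/mol. Finally, in electronic energy in the gas phase, the change from B3LYP-D3(BJ)/def2-SVP to ωB97X-D/def2-TZVP//B3LYP-D3(BJ)/def2-SVP raises the barrier, counted from the separated molecules, by 7.7 kcal/mol.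

Where does the step lead you? The path ends with a reaction energy that comes to -77.8 kcal/mol in electronic energy between the minima at the two ends of the path at ωB97M-V/def2-TZVP//B3LYP-D3(BJ)/def2-SVP in the gas phase. You also have a reaction energy that comes to -72.6 kcal/mol in electronic energy between the minima at the two ends of the path at B3LYP-D3(BJ)/def2-SVP in the gas phase. Then there is a reaction energy that comes to -84.9 kcal/mol in electronic energy between the separate, relaxed molecules of the two sides at ωB97M-V/def2-TZVP//B3LYP-D3(BJ)/def2-SVP in the gas phase. The blind forecast of -72.0 kcal/mol for the reaction energy in electronic energy between the separate, relaxed molecules of the two sides at ωB97M-V/def2-TZVP//B3LYP-D3(BJ)/def2-SVP in the gas phase proved 12.9 kcal/mol too high.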